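I read the two reactants as drawn. One is `N[O:8][CH3:5]`: the oxygen O8 sits between an amino nitrogen and the methyl carbon C5. The other is `C[C:3](C)=[CH2:4]`: C3 bears two methyl groups, and C4 is a methylene end with only hydrogens.

Now the fork. In both channels the methyl carbon and the oxygen part, and each attaches to one of the two alkene carbons. In both, the four reacting atoms form a ring of four at the transition state. What differs is the sense of addition.

I take channel 2 as written: `N[O:8][CH3:5].C[C:3](C)=[CH2:4]>>C[C:3](C)([CH2:4][O:8]N)[CH3:5]`. C5-C3 forms, O8-C4 forms, C5-O8 breaks, and C3-C4 drops to a single bond. The product is `C[C:3](C)([CH3:5])[CH2:4][O:8]N`, in which C3 carries four carbon neighbours and the oxygen sits on the methylene carbon.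

Then channel 1: `C[C:3](C)=[CH2:4].N[O:8][CH3:5]>>C[C:3](C)([O:8]N)[CH2:4][CH3:5]`. C5-C4 forms, O8-C3 forms, O8-C5 breaks, and C3-C4 drops to a single bond. The product is `CCC(C)(C)ON`, with the oxygen on the carbon that bears the two methyl groups.

What would one expect from the structures alone? The forecaster pictured the breaking carbon-oxygen bond as polarised, with the methyl carbon expected to act as the electrophilic end. The forecaster reasoned that the alkene would donate from its terminal carbon. Positive character should then develop on the disubstituted carbon, where the forecaster thought the two methyl groups would stabilise it. In channel 2 the developing positive character would be left on the primary carbon, and the forecaster expected a poor electronic match there. The forecaster expected that channel 1 would have the lower barrier.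

I need energies now, and I fix the convention: the level is B3LYP-D3/TZVP in the gas phase and the energies are given in electronic energy, unless something else is named; a barrier is counted from the separate reactants, each as the data set optimised it on its own. The energies are the RGD1 data set's own, at B3LYP-D3/TZVP; the set assigned each saddle point to its reaction with a trained classifier and reports no path followed from any of them at a DFT level; bond orders and charges are ours, at B3LYP-D3(BJ)/def2-SVP on the data set's geometries.

On the two barriers: the blind forecast that channel 1 would have the lower barrier holds: the barrier in electronic energy at B3LYP-D3/TZVP in the gas phase (above the separate reactants, each as the data set optimised it on its own) on channel 1, 64.3 kcal/mol, is lower than that on channel 2, 68.4 kcal/mol. On the distance between them: the barrier in electronic energy at B3LYP-D3/TZVP in the gas phase (above the separate reactants, each as the data set optimised it on its own) of channel 2 lies 4.1 kcal/mol above that of channel 1. On the size of that gap: the blind forecast of 6.0 kcal/mol for the gap by which channel 1 would lie below the other, both barriers taken in electronic energy at B3LYP-D3/TZVP in the gas phase (above the separate reactants, each as the data set optimised it on its own), came out 1.9 kcal/mol too large, which counts as a hit. The verdict of the calculation is that channel 1 is favoured over channel 2, of the channels that the data set holds from this reactant.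

The product sides come next. The calculation gives that the reaction energy in electronic energy at B3LYP-D3/TZVP in the gas phase (between the molecules of the two sides, each as the data set optimised it on its own) on channel 2, -23.1 kcal/mol, is higher than that on channel 1, -25.0 kcal/mol.

Now I look at the saddle points themselves. One convention is needed: by bond order is meant the Wiberg bond order in the IAO basis, by charge the IAO charge, at B3LYP-D3(BJ)/def2-SVP on the data set's geometries. On where each saddle point stands between its two sides: the transition state is central in both channels. On what the two share: the two channels are about the same in the mean share of their change in bond order that the three forming and breaking bonds have made, the charge on C5 and the synchronicity, all at the transition state. For channel 1 there is one statement on its bonds: at the transition state of channel 1, O8-C5 is further along than O8-C3.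

That leaves the charges on the alkene carbons and on the oxygen. For channel 1 the calculation gives C3 with a charge of 0.15 e at the transition state of channel 1 and C4 with a charge of -0.32 e. For channel 2 the calculation gives C3 with a charge of -0.01 e at the transition state of channel 2 and C4 with a charge of -0.15 e. For the oxygen, the calculation gives that the charge on O8 at the transition state of channel 2, -0.33 e, is more positive than that at the transition state of channel 1, -0.37 e.

Does the charge on O8 go along with the barrier here?

In this pair the lower barrier in electronic energy at B3LYP-D3/TZVP in the gas phase goes with the more negative charge on O8 at the transition state.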